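`CC[C:1]#[N+:8][O-:6].O=C1C=C(Cl)C(=O)[CH:7]=[CH:2]1`

Five atoms make up the ring in which the bonds change: C1, N8 and O6 from one molecule, C7 and C2 from the other. The whole reaction as drawn is `CC[C:1]#[N+:8][O-:6].O=C1C=C(Cl)C(=O)[CH:7]=[CH:2]1>>CC[C:1]1=[N:8][O:6][C@H:2]2C(=O)C=C(Cl)C(=O)[C@@H:7]12`.

The three-atom partner, `CC[C:1]#[N+:8][O-:6]`, is a chain of carbon, nitrogen and oxygen. C1 is triply bonded to N8, N8 carries the formal plus charge, and O6, singly bonded to N8, carries the formal minus charge. An ethyl group sits on C1.

The other partner, `O=C1[CH:2]=[CH:7]C(=O)C(Cl)=C1`, is chlorobenzoquinone: a six-membered carbon ring with two carbonyl groups, separated on each side by two ring carbons, and two ring double bonds. One double bond has a chlorine on one of its carbons. The other joins C7 and C2, and each of these two atoms has one hydrogen and a carbonyl carbon as neighbours. The carbonyl carbon beside C7 is bonded on its far side to the carbon with the chlorine. The carbonyl carbon beside C2 is bonded on its far side to the ring carbon with a hydrogen.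

In this step C1-C7 forms and O6-C2 forms, while C1-N8 drops to a double bond and C7-C2 drops to a single bond.

The product, `CC[C:1]1=[N:8][O:6][C@H:2]2C(=O)C=C(Cl)C(=O)[C@@H:7]12`, is an isoxazoline ring of C1, N8, O6, C2 and C7, fused to the six-membered ring at C2 and C7. The ethyl group stays on C1, which is now the carbon of the carbon-nitrogen double bond. O6 is bonded to N8 and C2. C2 and C7 each keep their hydrogen and now have four single bonds. Both carbonyl groups stay in the six-membered ring, one beside C2 and one beside C7. The chlorine stays on its ring carbon, outside the new ring, and that carbon keeps its double bond in the six-membered ring.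

As drawn, this reaction is a 1,3-dipolar cycloaddition of a nitrile oxide to an alkene; a card of that class is counted over 54 such reactions that we have computed ourselves, each with a path that joins its two ends; all of them pair a nitrile oxide with a doubly activated cyclic alkene; the card was counted without this reaction, of which the same holds. Energies are electronic energies at ωB97M-V/def2-TZVP//B3LYP-D3(BJ)/def2-SVP in the gas phase; a barrier counts from the separated molecules. Eight of ten barriers of the card lie between 5.1 kcal/mol and 12.6 kcal/mol; the median, 7.4 kcal/mol, is the estimate for this reaction. Tried on its own members, each left out in turn, the median of the others misses the calculated barrier by 2.3 kcal/mol on the mean; 56% of these estimates lie within two kcal/mol. This reaction's calculated barrier is 6.4 kcal/mol. This barrier lies inside the span in which eight of ten of the card's barriers lie. At 1.0 kcal/mol too high, the estimate's miss is smaller than the card's mean error of 2.3 kcal/mol. At the saddle point, C1-C7 measures 2.11 Å to 2.24 Å in eight of ten of the card's reactions; the estimate, their median, is 2.16 Å, the calculated length 2.14 Å, 0.02 Å apart; O6-C2 measures 2.20 Å to 2.38 Å in eight of ten of the card's reactions; the estimate, their median, is 2.29 Å, the calculated length 2.20 Å, 0.09 Å apart. O6-C2 is the longer of the two forming bonds in the card's estimate and in the calculation alike. Judged by how far the bond changes have come, the transition state is early.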